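Here is the step on the board today: `c1c(O)cc2OC[C@@H]([c:1]3[cH:6][c:8]4c(cc3OC)OCO4)C(=O)c2c1O.[CH3:3]>>c12c(O)cc(cc1OC[C@H](C2=O)[C:1]1[C@@H:6]([CH3:3])[C:8]2OCOC=2C=C1OC)O`. What was the forecaster's first thought on seeing these structures? It reasoned that the ring would give up its aromatic character at C6, and that the new sigma bond should largely pay for that loss.

As drawn, the step is an attack of a small carbon radical at a carbon of a six-membered aromatic ring.

Now look at the neighbours of C6 in the drawing. C6 carries a hydrogen, C1 carries the bicyclic ketone substituent, and C8 carries an oxygen of the five-membered ring that holds two oxygens.

How hard should the approach be? The forecaster assumed that the methyl radical could reach C6 from one face. The substituent on C1 should add a small penalty, but it could twist aside. The forecaster reasoned that the new spin would sit on C1, on C8 and on the ring carbon para to C6. The alkyl group on C1 should give slight stabilization, and the oxygen on C8 could donate a lone pair to the spin next to it. The forecaster judged that the ring would get no strong polar acceleration from a nearly neutral methyl radical.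

So how high would the barrier be? The forecaster expected the electronic part to resemble the value for benzene. It then reasoned that two species becoming one would add a further free-energy cost, mostly from lost translational and rotational entropy. And how far apart would the two carbons be at the saddle point? The forecaster expected an early, reactant-like transition state with a long forming bond.

Now you can turn to the calculation. Values are gas-phase free energy (1 atm, 298 K, low modes after Grimme), counted from the separated molecules. The neural network potential OrbMol v2 provided both geometries and energies.

What about the climb? The calculation arrives at a barrier that comes to 19.8 kcal/mol. The blind forecast of 17.0 kcal/mol for the barrier proved 2.8 kcal/mol too low. And the step as a whole? Here you have a reaction energy of -3.3 kcal/mol between the separated, relaxed molecules of both sides. One initial conformer underlies the barrier.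

Next, the geometry, with the two ring bonds at C6. The reactant shows C6-C1 measuring 1.40 Å at the path's start and C8-C6 at 1.37 Å in the path's first minimum. The transition state shows C6-C1 at 1.43 Å in the transition state and C8-C6 at 1.39 Å at the saddle. The product has C6-C1 at 1.51 Å in the path's last minimum and C8-C6 at 1.48 Å at the product end, along with C6-C3 of length 1.54 Å at the path's product end.

And the new bond at the saddle point? There you find C6-C3 measuring 2.18 Å in the transition state. The forecast of 2.30 Å for C6-C3 ended up 0.12 Å too long. The potential imitates ωB97M-V with def2-TZVPD. The energy of the separated reactants was raised by four tenths of a kcal/mol, a correction fitted to DFT on related steps.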